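`C[C:5](=O)[O:6]/[CH:8]=[N:4]/c1cccc(C(F)(F)F)c1`

Which bonds have to be made and broken in this step, and between which of the atoms N4, C5 and O6? Here is the reaction as drawn: `C[C:5](=O)[O:6]/[CH:8]=[N:4]/c1cccc(C(F)(F)F)c1>>C[C:5](=O)[N:4](c1cccc(C(F)(F)F)c1)[CH:8]=[O:6]`. The step drawn here, read from left to right, is a Mumm rearrangement.

You make N4-C5, and you break O6-C5. What is the molecule on the left? It is a single open chain: an acetyl group, with C5 as its carbonyl carbon, is bonded through O6 to C8, and C8 carries one hydrogen and a double bond to N4. What sits on N4? A benzene ring, which has a trifluoromethyl group meta to N4. How are the two atoms of the new bond connected on the left? Through O6 and C8, along the chain C5, O6, C8, N4.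

And the molecule on the right? It is again a single molecule, an imide, in which N4 carries an acetyl group and a formyl group as well as its benzene ring. Look at C5: it is a carbonyl carbon with a methyl group on both sides, and its third partner is O6 on the left and N4 on the right. Now look at C8. C8-N4 drops to a single bond, and C8-O6 rises to a double bond. C8 keeps its hydrogen and is the formyl carbon, with O6 as the formyl oxygen. N4 carries no hydrogen on either side.

Geometries, harmonic frequencies and energies are all computed at B3LYP-D3(BJ)/def2-SVP in the gas phase; in this class one molecule becomes another; both reaction energies are differences between the reactant and the product, each at its lowest located minimum, product side less reactant side; each species counts as an ideal gas at 1 atm, 298.15 K. In electronic energy the reaction energy is -12.8 kcal/mol, in free energy -12.7 kcal/mol: this step's correction comes to +0.1 kcal/mol. This correction is made of +0.2 kcal/mol in zero-point energy and thermal enthalpy and -0.1 kcal/mol in the entropy term. Taking every class together, over 14,077 computed steps in which one molecule becomes another, none larger than 26 non-hydrogen atoms, the corrections have their median at 0.0 kcal/mol; -1.7 kcal/mol to +2.8 kcal/mol holds four in five; where no class is known, nothing is added to the electronic reaction energy; keep a margin of 2.8 kcal/mol. For the 147 steps counted in this class alone the correction has a median of +1.7 kcal/mol and spans +1.0 kcal/mol to +2.3 kcal/mol in four cases of five; this step's own correction lies under that range. The reaction energy in free energy of a further step of this class is estimated by its electronic reaction energy plus 1.7 kcal/mol, the margin being 0.7 kcal/mol (how far that range reaches from its median); what the margin covers is the correction's spread, not the error of a reaction energy. On this step the coarser rule adds nothing: -12.8 kcal/mol against -12.7 kcal/mol computed, 0.1 kcal/mol apart, inside the coarser rule's margin of 2.8 kcal/mol. With the class's median instead, -12.8 kcal/mol plus 1.7 kcal/mol makes -11.1 kcal/mol, 1.6 kcal/mol away from the computed -12.7 kcal/mol, outside the class's margin of 0.7 kcal/mol; the nearer estimate is the coarser one.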